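What barrier and what transition state does the step `C[CH:7]=[N+:6]=[N-:4].C[C:5](C1CC1)=[CH2:8]>>C[C@@H:7]1[N:6]=[N:4][CH2:8][C@@:5]1(C)C1CC1` have? On seeing these structures the forecaster thought that joining the diazo carbon C7 to the fully substituted C5 would cost energy.

The step drawn here, read from left to right, is a 1,3-dipolar cycloaddition of a diazo compound to an alkene. Partner A is `C[CH:7]=[N+:6]=[N-:4]`, which bears N4, N6 and C7, and partner B is `[CH2:8]=[C:5](C)C1CC1`, which bears C5 and C8. The drawing shows a hydrogen and a methyl group on C7. C5 carries a methyl and a cyclopropyl group, and C8 is a bare methylene end. Two bonds form, C7-C5 and N4-C8, and the ring that closes holds five atoms: C7, N6, N4, C8 and C5. C5-C8 drops to a single bond, and so does C7-N6. The new bond to C7 turns C5 into a quaternary centre.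

The forecaster argued that this centre would be costly to build. It reasoned that the diazo carbon should prefer the open methylene end. The forecaster expected the barrier to stand noticeably above that of the unsubstituted parent reaction. It argued that counting free energy from separated molecules would add an entropic penalty for bringing two molecules together. The forecaster expected the two forming bonds to be unequal at the transition state. It reasoned that the substitution at C5 and the methyl group on C7 would keep these two atoms apart, so that C7-C5 would be the longer bond and N4-C8 the shorter one. The forecaster reasoned that both distances would stay far from their ring values and that the two pi systems would be only mildly distorted. It concluded that the transition state should be early, since it pictured an exothermic ring closure.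

Now the calculation, beginning with the path itself. The path runs in one stage, and its saddle point has a single imaginary frequency of 450i cm-1. What does the motion in that mode involve? Of the stretching of the two forming bonds in the imaginary mode, C7-C5 makes up 57%, and of the stretching of the two forming bonds in the imaginary mode, N4-C8 makes up 43%.

For the energies, energies are given in free energy (low modes after Grimme, 1 atm) at ωB97M-V/def2-TZVP//B3LYP-D3(BJ)/def2-SVP in the gas phase and a barrier is counted from the separated molecules, unless something else is named. How do the frontier orbitals of the two partners lie? Partner A brings the HOMO of partner A at -5.7 eV at B3LYP-D3(BJ)/def2-SVP and the LUMO of partner A at -1.2 eV at B3LYP-D3(BJ)/def2-SVP. Facing them stand the HOMO of partner B at -6.6 eV at B3LYP-D3(BJ)/def2-SVP and the LUMO of partner B at 0.4 eV at B3LYP-D3(BJ)/def2-SVP. The gap from the HOMO of partner A to the LUMO of partner B at B3LYP-D3(BJ)/def2-SVP, 6.1 eV, is larger than the gap from the HOMO of partner B to the LUMO of partner A at B3LYP-D3(BJ)/def2-SVP, 5.4 eV.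

What does it cost to bring each partner into the shape it has at the saddle point? The electronic distortion energy of partner B at B3LYP-D3(BJ)/def2-SVP in the gas phase, 9.6 kcal/mol, is smaller than that of partner A, 19.7 kcal/mol. The two distorted partners then interact, and the balance of the electronic terms is this: the 19.7 kcal/mol of electronic energy to distort partner A, the 9.6 kcal/mol of electronic energy to distort partner B and the electronic interaction energy of -15.5 kcal/mol between them add up to the barrier of 13.8 kcal/mol in electronic energy above the separated molecules at B3LYP-D3(BJ)/def2-SVP in the gas phase. The quantity that the question asks for comes from the full treatment. The calculation arrives at a barrier of 32.5 kcal/mol in free energy (low modes after Grimme, 1 atm) above the separated molecules at ωB97M-V/def2-TZVP//B3LYP-D3(BJ)/def2-SVP in the gas phase. The blind forecast of 30.0 kcal/mol for the barrier in free energy (low modes after Grimme, 1 atm) above the separated molecules at ωB97M-V/def2-TZVP//B3LYP-D3(BJ)/def2-SVP in the gas phase came out 2.5 kcal/mol too low. Across the whole step, from one side of the drawing to the other, there is a reaction energy that comes to -18.7 kcal/mol in free energy (low modes after Grimme, 1 atm) between the separate, relaxed molecules of the two sides at ωB97M-V/def2-TZVP//B3LYP-D3(BJ)/def2-SVP in the gas phase.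

The geometry of the saddle point comes next, one forming bond at a time. The optimised structure has a C7-C5 distance of 2.28 Å at the transition state. The forecast of 2.40 Å for C7-C5 came out 0.12 Å too long, which counts as a hit. The second new bond stands at an N4-C8 distance of 2.23 Å. The forecast of 2.32 Å for N4-C8 came out 0.09 Å too long, which counts as a hit. In the finished ring the path ends with a C7-C5 distance of 1.56 Å at the product end of the path and an N4-C8 distance of 1.48 Å.

To follow the electrons along the way, by bond order is meant the Wiberg bond order in the IAO basis, by charge the IAO charge, at B3LYP-D3(BJ)/def2-SVP. What of the bonds that the partners bring along? At the saddle point the calculation has a C7-N6 bond order of 1.27 at the transition state, a C5-C8 bond order of 1.54 and an N6-N4 bond order of 2.26. How much charge has moved between the molecules by then? Partner A has given up 0.07 e of charge at the transition state, and partner B has taken up 0.07 e of charge at the transition state. On the atom C7 the calculation places -0.24 e on C7 at the reactant end of the path and -0.13 e on C7 at the transition state.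

How far have the two new bonds come? The bond order of C7-C5 at the transition state, 0.33, and that of N4-C8, 0.33, are about the same. C7-C5 has covered 35% of the way to its product bond order at the transition state, and N4-C8 has covered 33% of the way to its product bond order. At the transition state, C7-C5 and N4-C8 are about equally far along. On average the two forming bonds stand at 34% of their change in bond order at the transition state. Concerning the position of the saddle point on the path, the blind forecast that the transition state would be early holds: the transition state is early.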